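The forecaster could see the structures, the bonds that change, the level and the medium, and it could see no number of the calculation. The reaction as drawn is `O=C1C(NC(N1c1ccc(C#N)[c:7]([Cl:2])c1)=S)(C)C.c1[n-:3]ccc1>>c1c[n:3](-[c:7]2cc(N3C(C(NC3=S)(C)C)=O)ccc2C#N)cc1.[Cl-:2]`. What happens here is an attack by an anion on a halogen-bearing aromatic carbon.

Which atoms take part? In the substrate C7 is the ring carbon that bears Cl2, and the cyano group stands on the ring carbon next to it. In the pyrrolide N3 is the ring nitrogen and carries the negative charge. C7-N3 forms and C7-Cl2 breaks.

What should such a ring offer the anion? The forecaster reasoned that the cyano group could take up negative charge through the ring. It thought the nitrogen meta to C7 would add only an inductive pull. The forecaster judged the ring moderately activated by one strong acceptor and one weaker one. It pictured the pyrrolide as soft and, mistakenly, as a weakly basic anion that would be a reasonable leaving group too (pyrrolide is in fact a fairly strong base and a poor leaving group), and it expected the attack to be only moderately favourable.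

What should the barrier depend on? The forecaster expected the anion to be strongly bound to the substrate in the reactants through contact with the acidic hydrogen on nitrogen or with ring hydrogens. It reasoned that part of this binding would be given up when the anion moved to C7, and it expected the barrier to be raised by that loss.

How far should the two bonds have come at the transition state? The forecaster expected substantial formation of C7-N3 there. It expected a clear stretch of C7-Cl2 too, since delocalised charge should let chloride begin to leave as the nitrogen arrived.

How high does the barrier lie? Gas-phase electronic energy is meant, counted from the two partners' complex. Both geometries and energies are those of the neural network potential OrbMol v2. The calculation finds a barrier of 25.4 kcal/mol; the blind guess of 19.0 kcal/mol for the barrier came out 6.4 kcal/mol too low. The start is one located arrangement of the partners, in one conformer, which need not be the lowest.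

What of the step as a whole? Between its two sides lies a -20.0 kcal/mol reaction energy, from one end of the path to the other, where the products remain together as one complex.

Next come the two bonds. Charges and Wiberg bond orders come from GFN2-xTB. What of C7-N3? The computed structure has a C7-N3 length of 2.12 Å at the saddle point; the forecast of 1.85 Å for C7-N3 turned out 0.27 Å too short. Beside that length stands a C7-N3 bond order of 0.31. The other side of the step has C7-N3 measuring 1.41 Å in the path's last minimum.

And C7-Cl2? The calculation places C7-Cl2 at 1.73 Å in the path's first minimum. Then come a C7-Cl2 bond order of 0.95 at the saddle point and C7-Cl2 at 1.75 Å in the transition structure; the forecast of 2.08 Å for C7-Cl2 lay 0.33 Å too long. The potential was trained to match ωB97M-V with def2-TZVPD. The energy of the saddle point was lowered by three tenths of a kcal/mol, a correction fitted to DFT on related steps.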